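In `N[C:2](=O)[NH:1][C:6](O)=[CH2:7]>>[H]/[N:1]=[C:6](\O)[CH2:7][C:2](N)=O`, the bond to be made is C2-C7 and the bond to be broken is N1-C2. A class here gathers steps in which the same bonds change; in this step a carbon-carbon bond forms, a carbon-nitrogen bond breaks, a carbon-nitrogen single bond becomes a double bond and a carbon-carbon double bond becomes a single bond; its fellow members are steps that start from one molecule, from two public data sets, recomputed here. Of a structure only the changing bonds, and which of them have an atom in common, decide on membership; 10 non-hydrogen atoms is the largest member's size. The reactant `[CH2:7]=[C:6](O)[NH:1][C:2](N)=O` is a urea with an enol group on one of its nitrogens. That nitrogen, N1, bears one hydrogen and is bonded to two carbons: C2, the carbonyl carbon of the urea, and C6, the inner carbon of the enol. C2 also carries the carbonyl oxygen and an amino group. C6 also carries a hydroxyl group and stands in a double bond to C7, a terminal methylene carbon with two hydrogens. The reacting atoms lie along one chain, from C2 through N1 and C6 to C7, and the new bond joins the two ends of that chain. At the saddle point, N1, C2, C7 and C6 form a ring of four atoms. In the product `[H]/[N:1]=[C:6](\O)[CH2:7][C:2](N)=O`, C7 is a methylene carbon bonded to C2 and C6, C2 is the carbon of a primary amide group, and N1 is an imine nitrogen with one hydrogen, double-bonded to C6, which bears the hydroxyl group. In this class one molecule passes through the saddle point; its barriers here are measured from the minimum at the reactant end of the path, at B3LYP-D3(BJ)/def2-SVP, gas phase, on that level's own geometries and harmonic frequencies. Vibrations keep half a quantum each even at absolute zero: the zero-point energy; its change on the way to the saddle point goes into the barrier. This step's barrier goes from 58.1 kcal/mol in electronic energy to 56.2 kcal/mol with zero-point energy: by -1.9 kcal/mol. 194 steps counted for the class: a median correction of -2.3 kcal/mol, four in five between -3.1 kcal/mol and -1.6 kcal/mol; this step's correction lies inside that range. A margin of 0.8 kcal/mol around the electronic barrier less 2.3 kcal/mol took in at least four in five of these steps: keep it for a further step. Here: 55.8 kcal/mol with the median correction, 56.2 kcal/mol by the calculation: 0.4 kcal/mol apart, inside the margin.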